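`COCC[N+:6]([B-:3](F)(F)[CH2:2][CH:1]=[CH2:7])=[CH2:9]>>COCC[N:6]([B:3](F)F)[CH2:9][CH2:7][CH:1]=[CH2:2]`

`F[B-:3](F)([CH2:2][CH:1]=[CH2:7])[N+:6](Cc1ccco1)=[CH2:9]>>F[B:3](F)[N:6](Cc1ccco1)[CH2:9][CH2:7][CH:1]=[CH2:2]`

The pair shown is made of two reactions of a single class: each time, from left to right as drawn, a transfer of the allyl group from boron to the imine carbon within the adduct of an allylborane with an imine, over a ring of six, giving an aminoborane.

One swap between the two structures: the methoxymethyl member has a methoxymethyl group where the 2-furyl member has a 2-furyl group. Everything else about the reacting atoms reads the same in both, so the bond changes get told once. Left-hand side of each: a single molecule with a formal minus on B3 and a formal plus on N6. B3 is bonded to C2 of the allyl chain, whose double bond runs between C1 and C7, and N6 is double-bonded to the terminal carbon C9. Right-hand side of each: a single molecule with no formal charges, its boron now three-coordinate, and a chain of four carbons on N6 that runs C9, C7, C1, C2. New on the right is C7-C9, a carbon-carbon single bond. Gone is C2-B3. C1-C2 rises to a double bond, C7-C1 drops to a single bond, and N6-C9 drops to a single bond. Now the position of the swapped group, the same on both sides: it stands one atom away from N6, attached to a methylene carbon that links it to N6.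

A difference of 1.0 kcal/mol or less is too close to call; above that, the lower reaction energy is the more negative or less positive one; structures are not part of the comparison: reactants and products are those optimised at B3LYP-D3(BJ)/def2-SVP for both levels; one definition serves both members: right-hand side less left-hand side, taken between the reactant and the product, each at its lowest located minimum; only the level changes; the reaction energies stay electronic and in the gas phase.

For the reaction energy at M06-2X/def2-TZVP the calculation returns -22.9 kcal/mol for the methoxymethyl member and -25.3 kcal/mol for the 2-furyl member, so that the 2-furyl member lies 2.4 kcal/mol lower.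

The methoxymethyl member has a reaction energy of -22.8 kcal/mol at ωB97M-V/def2-TZVP, the 2-furyl member one of -25.0 kcal/mol: the 2-furyl member is lower in reaction energy by 2.2 kcal/mol.

On paper, the 2-furyl member's reaction forwards and the methoxymethyl member's backwards add up to an exchange, whose energy is the 2-furyl member's reaction energy less the methoxymethyl member's.

The step from M06-2X/def2-TZVP to ωB97M-V/def2-TZVP changes the reaction energy of the methoxymethyl member by +0.1 kcal/mol and that of the 2-furyl member by +0.3 kcal/mol; the difference reads -2.4 kcal/mol at M06-2X/def2-TZVP and -2.2 kcal/mol at ωB97M-V/def2-TZVP and so changes by 0.2 kcal/mol.

From 134 reactions of this class 182 pairs were formed and counted: a reaction energy shifts by 0.3 kcal/mol in the median, a difference by 0.2 kcal/mol (sizes only); eight in ten differences change by 0.3 kcal/mol at most; a lower member can be named at M06-2X/def2-TZVP in 128 pairs: at ωB97M-V/def2-TZVP the same member is lower in 113, the other in none, and the call is too close in 15; the pairs counted for the class include this pair.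

If a pair is a new one of this class, take the difference as it stands at M06-2X/def2-TZVP and use that value at ωB97M-V/def2-TZVP: eight pairs out of ten stay within 0.3 kcal/mol; the lower member stays the lower in 113 of 128 pairs that can be ranked; one reaction energy alone shifts by 0.3 kcal/mol in the median, more than the 0.2 kcal/mol of a difference but short of double; the counts compare one setting with the other and give no verdict on either level.

For this pair the rule is off by 0.2 kcal/mol, a miss within the 0.3 kcal/mol that covers eight pairs in ten; the ranking is the same both times: the 2-furyl member lies lower at M06-2X/def2-TZVP and at ωB97M-V/def2-TZVP.

How often such an estimate holds was counted on some computed cases of the class; for further cases it may hold less often.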